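Look at what sits on the reacting atoms in `CC(C)c1cccc(-[c:4]2[n:7][s:9][c:1](=O)[o:3]2)c1>>CC(C)c1cccc([C:4]#[N+:7][S-:9])c1.O=[C:1]=[O:3]`. C4 carries the aryl group: a benzene ring joined to C4 through a single bond, with an isopropyl group on that benzene ring at the meta position, so one ring carbon stands between the carbon that holds C4 and the carbon that holds the isopropyl group. The isopropyl group stands on none of the reacting atoms. C1 carries the carbonyl oxygen outside the ring, and that oxygen stays on C1 from one side of the arrow to the other. N7, S9 and O3 carry no group of their own: N7 sits between C4 and S9, S9 between N7 and C1, and O3 between C1 and C4. The ring of the reactant has five members: two carbons, one nitrogen, one sulfur and one oxygen. None of these ring atoms bears a hydrogen.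

As drawn, from left to right, this step is a loss of carbon dioxide from a 1,3,4-oxathiazol-2-one to a nitrile sulfide.

Read around the ring, the change is plain to follow. Two bonds break, C4-O3 and S9-C1, and these two bonds share no atom, so the ring is cut into two pieces. No new bond joins atoms that stand apart in the reactant. One fragment holds the aryl group, C4, N7 and S9, with the nitrogen-sulfur bond still in place. In that product, C4-N7 is drawn as a triple bond, N7 carries a formal positive charge and S9 a formal negative charge. S9 now ends the chain, with N7 as its single neighbour. The other fragment holds C1, its carbonyl oxygen and O3. There C1-O3 rises to a double bond, and C1 stands between two doubly bonded oxygens. One neutral molecule thus gives two products, the charged ends of the first balancing each other. The aryl group, with its isopropyl group, stays on C4 throughout, unchanged as drawn.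

A bond's progress is the share made of its change in Wiberg bond order from end to end of the path; the energies, electronic, in the gas phase, at B3LYP-D3(BJ)/def2-SVP, count from the minimum at the reactant end of the path. This step's barrier is 33.4 kcal/mol and its reaction energy +8.2 kcal/mol. At the saddle point C4-O3 measures 2.06 Å (bond order 0.27) and S9-C1 measures 2.18 Å (bond order 0.53). There the two breaking bonds have come 62% of their way on the mean; in its class, 44 steps computed alike, the median is 62% and eight of ten lie between 61% and 63%: this step lies at that median. Of these steps the half with a reaction energy of +8.6 kcal/mol or under has its saddle points at a median of 62%, the other half at 62%: within a point of each other: in this class the two halves do not part; this step is of the less uphill half. Beside two other classes computed alike, from the most downhill on, each with its median reaction energy and the median of how far the bonds have come at its saddle points: 166 steps of the kind an intramolecular Diels-Alder reaction: -36.3 kcal/mol, 35%; 45 steps of the kind a 1,3-dipolar cycloaddition of an azimine to an alkene: -26.9 kcal/mol, 39%; this step's own class, 44 steps: +8.6 kcal/mol, 62%. In 100 of every 100 steps of this step's class the bond that stands in C4-O3's place is further along at the saddle point than the one in S9-C1's, in 0 the other way round; in 0 the two are level or no call can be made; in this step C4-O3 is the further along. In this step's class the bonds have come within one point of the class's median in eight of ten or more of the steps: so much to allow for on a next step of the class. B3LYP-D3(BJ)/def2-SVP puts this step's barrier too low: on the same geometries ωB97M-V/def2-TZVP gives 40.8 kcal/mol. ωB97M-V/def2-TZVP also gives this step a reaction energy of +17.0 kcal/mol, though it may overshoot there. At ωB97M-V/def2-TZVP the median reaction energy for this step's class would be about +18 kcal/mol in place of +8.6 kcal/mol.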